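Start with the groups at the reacting atoms in `C[C:6]#[N+:2][CH2-:4].C/[N:3]=[CH:1]/CC(F)F>>C[C:6]1=[N:2][CH2:4][N:3](C)[C@@H:1]1CC(F)F`. As drawn, from left to right, this step is a 1,3-dipolar cycloaddition of a nitrile ylide to an imine. In the ylide, C6 carries a methyl group and is triple-bonded to N2, which bears the formal plus charge; N2 is joined to C4, a methylene end with the formal minus charge. In the imine, N3 carries a methyl group, and C1 carries one hydrogen and a chain of one methylene leading to a carbon with two fluorines and one hydrogen; C1 and N3 share a double bond. On the product side stands one neutral molecule with a five-membered ring made of C6, N2, C4, N3 and C1. Two bonds are new: C6-C1 forms and C4-N3 forms. No bond is gone outright. C1-N3 drops to a single bond, and the triple bond of the ylide appears as a carbon-nitrogen double bond in the ring. C1 is a stereocentre in the product, drawn with one configuration. Reaction energies are differences between the separate, relaxed molecules of the two sides; only the level of the energy changes: the geometries are those of B3LYP-D3(BJ)/def2-SVP; all energies are electronic energies in the gas phase. At B3LYP/def2-SVP this step's reaction energy is -56.7 kcal/mol; at B3LYP-D3(BJ)/def2-SVP it is -65.1 kcal/mol: the reaction energy shifts by -8.4 kcal/mol. For this class (45 counted steps), the median shift is -6.8 kcal/mol and eight of ten fall between -8.8 kcal/mol and -5.6 kcal/mol; this step is among those counted and lies inside that span. On a further step of the class, the estimate of the reaction energy at B3LYP-D3(BJ)/def2-SVP is the value at B3LYP/def2-SVP less 6.8 kcal/mol, give or take 2.0 kcal/mol (how far the span above reaches from its median); the margin is on the shift between the two levels alone, not on how accurate either level is. On this step: -56.7 kcal/mol less 6.8 kcal/mol gives -63.5 kcal/mol, against -65.1 kcal/mol at B3LYP-D3(BJ)/def2-SVP; 1.6 kcal/mol apart, inside the margin.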